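`O=[C:2]1[CH:4]=[C:9](C2CCCC2)[CH2:6]1`

Groups at the reacting atoms: C2 carries the carbonyl oxygen, C9 carries a cyclopentyl group, C4 bears one hydrogen, and C6 is a methylene carbon bearing two hydrogens. The step as drawn is `O=[C:2]1[CH:4]=[C:9](C2CCCC2)[CH2:6]1>>O=[C:2]=[CH:4][C:9](C1CCCC1)=[CH2:6]`. The step drawn here, read from left to right, is an electrocyclic ring opening of a cyclobutenone to a vinylketene. The reactant, `O=[C:2]1[CH:4]=[C:9](C2CCCC2)[CH2:6]1`, is a four-membered carbon ring with the atoms in the sequence C2, C4, C9, C6, and it has its carbon-carbon double bond between C4 and C9. The ketone carbon C2 is bonded to C4 on one side and to the methylene carbon C6 on the other. The product, `[CH2:6]=[C:9]([CH:4]=[C:2]=O)C1CCCC1`, is an open chain with the cyclopentyl group on its central carbon C9. C2-C6 breaks. C2-C4 rises to a double bond, and this gives the ketene unit, in which C2 has double bonds to both oxygen and C4. C9-C6 rises to a double bond, with C6 as a methylene end. C4-C9 drops to a single bond, the link between the ketene unit and the alkene unit. The barriers told here are electronic energies, all at B3LYP-D3(BJ)/def2-SVP; a barrier is counted from the reactant at its lowest located minimum; nothing was optimised in a solvent model: the gas-phase geometries are kept, and the energy in such a model is computed on them as they are. This step has a barrier of 25.8 kcal/mol in the gas phase and one of 26.8 kcal/mol in a conductor-like polarizable continuum model of toluene: a change of +1.0 kcal/mol. Across the 919 steps counted in this class, the median shift of the barrier is +0.8 kcal/mol; eight of ten lie between +0.3 kcal/mol and +1.1 kcal/mol; this step, itself counted, lies within that span. Should a further step of the class come up, the class's rule gives that step's barrier in the conductor-like model of toluene as the one in the gas phase plus 0.8 kcal/mol, in most cases within 0.5 kcal/mol (so far does the span reach from its median); the margin speaks of the shift alone and leaves open whether the continuum model is right; more than half of the median shift is margin here (0.5 kcal/mol of 0.8 kcal/mol): the direction carries to a further step, the size much less so. Worked through for this step, 25.8 kcal/mol plus 0.8 kcal/mol equals 26.6 kcal/mol; computed in the conductor-like model of toluene, the barrier is 26.8 kcal/mol; the two lie 0.2 kcal/mol apart, inside the margin; had nothing been added, 1.0 kcal/mol would lie between the two.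

How often such an estimate holds was counted on some computed cases of the class; for further cases it may hold less often.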